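The 2-fluorophenyl member: `[BH3-:4][NH3+:5].COC[C:8](c1ccccc1F)=[O:3]>>[BH2:4][NH2:5].COC[C@H:8](c1ccccc1F)[OH:3]`

The 4-fluorophenyl member: `[BH3-:4][NH3+:5].COC[C:8](c1ccc(F)cc1)=[O:3]>>[BH2:4][NH2:5].COC[C@@H:8](c1ccc(F)cc1)[OH:3]`

One class holds both reactions shown: taken from left to right as drawn, either one is a transfer of two hydrogens from an amine borane to a carbonyl group.

One change between the two: the 2-fluorophenyl member has a 2-fluorophenyl group on C8, the 4-fluorophenyl member a 4-fluorophenyl group. Everything from here on is for both members unless I name one.

Left-hand side: the amine borane, with formal charges on B4 and N5, plus a ketone whose carbon C8 is double-bonded to O3. Right-hand side: the aminoborane, with B4 and N5 drawn uncharged, plus a secondary alcohol.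

New on the right: H4-C8 and H5-O3. Gone from the left: B4-H4 and H5-N5. C8-O3 drops to a single bond.

Where the changed group sits: on both sides the aryl ring is bonded directly to C8, so the group stands on an atom whose bonds change. That atom is the ketone carbon on the left and the alcohol carbon on the right. The fluorine is further off. In the 2-fluorophenyl member it is on the ring carbon next to the one bonded to C8, three bonds from C8. In the 4-fluorophenyl member it is on the ring carbon opposite that one, five bonds from C8.

Neither the kind of energy nor the medium changes: each number is an electronic reaction energy in the gas phase; reaction energies are ranked with their signs, the more negative being the lower, and not ranked at 1.0 kcal/mol or less apart; structures are not part of the comparison: reactants and products are those optimised at B3LYP-D3(BJ)/def2-SVP for both levels; for both members the reaction energy is taken between the separate, relaxed molecules of the two sides, right-hand side less left-hand side.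

At B3LYP-D3(BJ)/def2-SVP the 2-fluorophenyl member shows a reaction energy of -21.7 kcal/mol, the 4-fluorophenyl member one of -17.6 kcal/mol: the 2-fluorophenyl member is lower in reaction energy by 4.1 kcal/mol.

For the reaction energy at B3LYP-D3(BJ)/def2-TZVP the calculation returns -22.6 kcal/mol for the 2-fluorophenyl member and -18.4 kcal/mol for the 4-fluorophenyl member: a difference of 4.2 kcal/mol, and the 2-fluorophenyl member lies lower.

Run the 4-fluorophenyl member's reaction forwards and the 2-fluorophenyl member's backwards, on paper: the energy of that exchange is the 4-fluorophenyl member's reaction energy less the 2-fluorophenyl member's.

As the level changes, the 2-fluorophenyl member's reaction energy shifts by -0.9 kcal/mol, the 4-fluorophenyl member's by -0.8 kcal/mol; the difference was +4.1 kcal/mol and becomes +4.2 kcal/mol: a change of 0.1 kcal/mol.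

For 271 pairs from 249 reactions of the class, signs aside, the median is 0.5 kcal/mol for a reaction energy's shift and 0.4 kcal/mol for a difference's change, and 1.0 kcal/mol bounds the change in eight pairs out of ten; a lower member is named at B3LYP-D3(BJ)/def2-SVP in 198 pairs; at B3LYP-D3(BJ)/def2-TZVP that member stays lower in 187, gives way in none, and the call is too close in 11; this pair is part of that count.

Looking ahead to the next pair of this class, take the difference as it stands at B3LYP-D3(BJ)/def2-SVP and use that value at B3LYP-D3(BJ)/def2-TZVP: eight pairs out of ten stay within 1.0 kcal/mol; the ranking is kept in 187 of 198 ranked pairs; for a single reaction energy the median shift is 0.5 kcal/mol, above the difference's 0.4 kcal/mol yet under two times that; whether either level is right in itself, these counts do not say.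

This pair: a change of 0.1 kcal/mol in the difference, within the 1.0 kcal/mol that covers eight pairs in ten; the 2-fluorophenyl member stays the lower member, at B3LYP-D3(BJ)/def2-SVP and at B3LYP-D3(BJ)/def2-TZVP.

How often such an estimate holds was counted on some computed cases of the class; for further cases it may hold less often.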